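In `CC[n:6]1[n:1][c:9](-c2cccc(F)c2)[o:7][c:8]1=O` an ethyl group sits on N6, a meta-fluorophenyl group sits on C9, and C8 carries a carbonyl oxygen outside the ring. The reaction as drawn is `CC[n:6]1[n:1][c:9](-c2cccc(F)c2)[o:7][c:8]1=O>>CC[N-:6][N+:1]#[C:9]c1cccc(F)c1.O=[C:8]=[O:7]`. The step drawn here, read from left to right, is a loss of carbon dioxide from a 1,3,4-oxadiazol-2(3H)-one to a nitrile imine.

What is the reactant built from? It holds one five-membered ring with two adjacent nitrogens, two carbons and one oxygen. Round that ring, N6 is bonded to N1, N1 to C9 by a double bond, C9 to O7, O7 to C8, and C8 to N6. N1 carries no group outside the ring, and no atom of the reactant is drawn with a formal charge.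

Which bonds are lost? Two bonds break: C9-O7 and N6-C8. These two bonds share no atom. C9-O7 joins the aryl-bearing carbon to the ring oxygen, and N6-C8 joins the ethyl-bearing nitrogen to the carbonyl carbon.

What leaves the ring? The departing unit is C8 with O7 and the carbonyl oxygen. C8-O7 rises to a double bond, and C8 now bears two double bonds to oxygen in `O=[C:8]=[O:7]`.

What is new in the other fragment? The open chain `CC[N-:6][N+:1]#[C:9]c1cccc(F)c1` has a triple bond between C9 and N1. N1 bears a formal positive charge, and N6, now with two bonds, bears a formal negative charge.

Gas phase, electronic energies, barriers from the reactant at its lowest located minimum; the geometries come from B3LYP-D3(BJ)/def2-SVP.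

-0.1 kcal/mol: by so much this step's barrier moves from B3LYP/def2-SVP, 55.3 kcal/mol, to B3LYP-D3(BJ)/def2-SVP, 55.2 kcal/mol. The 92 steps of its class computed alike show +0.1 kcal/mol in the median for that change, eight of ten between -0.2 kcal/mol and +0.2 kcal/mol: this step lies inside that span. A small median move, +0.1 kcal/mol: what counts on a next step of this class computed alike is the allowance, 0.3 kcal/mol around the barrier at B3LYP/def2-SVP with the median added: it held in eight of ten or more of these steps. Taken as it is, this step's barrier at B3LYP/def2-SVP misses the one at B3LYP-D3(BJ)/def2-SVP by 0.1 kcal/mol; with the median added the sum reads 55.4 kcal/mol and misses by 0.2 kcal/mol: within the allowance; for this one step adding the median widens the miss. This step belongs to the 92 steps counted.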